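`[H]/N=[CH:1]\[N:2](N)[C@@H:3](N)[CH:6]=C`

The ring of atoms in which the bonds change has four members at the saddle point, C1, N2, C3 and C6, and the step that passes through it is drawn as `[H]/N=[CH:1]\[N:2](N)[C@@H:3](N)[CH:6]=C>>N/[N:2]=[CH:3]\N.[H]/N=[CH:1]\[CH:6]=C`. In this step a carbon-carbon bond forms, a carbon-carbon bond breaks, a carbon-nitrogen bond breaks and a carbon-nitrogen single bond becomes a double bond; the steps of its class, steps that start from one molecule, taken from two public data sets and computed anew, all share this pattern of bonds between the same elements. In the steps of one class the same bonds change and the same ones share an atom; the members have at most 10 non-hydrogen atoms.

The reactant is one open-chain molecule built around N2, a nitrogen with three neighbours: C1, C3 and an amino group. C1 is the carbon of an imine unit; it bears one hydrogen and a double bond to a nitrogen that carries a hydrogen of its own. C3 is the stereocentre of the molecule, and it bears one hydrogen, an amino group, N2 and C6. C6 is the inner carbon of a vinyl group, with one hydrogen and a double bond to a terminal methylene carbon. C1 and C6 share no bond in the reactant, and N2 and C3 stand between them in the chain. In this one step C1-C6 forms, C3-C6 breaks, N2-C1 breaks and C3-N2 rises to a double bond. Two molecules result from the one. One product is an open chain whose new double bond carries an amino group at each end and one hydrogen on C3. The other joins the imine unit directly to the vinyl group through the new bond at C1.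

In this class one molecule passes through the saddle point; level, geometries and harmonic frequencies: B3LYP-D3(BJ)/def2-SVP; an ideal gas, 298.15 K, 1 atm; barriers count from the minimum at the reactant end of the path. The Gibbs free energy of activation is the electronic barrier plus the changes in zero-point energy and thermal enthalpy, plus the entropy term, which is minus the temperature times the change in entropy. A correction of -3.4 kcal/mol leads from this step's barrier of 79.6 kcal/mol in electronic energy to 76.2 kcal/mol in free energy. Taken alone the entropy term amounts to -0.1 kcal/mol; with one molecule, translation is kept and rotation nearly so, and what changes is vibration. The class is counted over 151 steps: their median correction is -3.0 kcal/mol, and four in five of them fall between -4.1 kcal/mol and -1.5 kcal/mol; the step told here lies inside that range. The rule to carry over: electronic barrier less 3.0 kcal/mol gives the barrier in free energy, within 1.5 kcal/mol for at least four in five counted steps. The rule's answer for this step is 76.6 kcal/mol, the calculated barrier 76.2 kcal/mol; they part by 0.4 kcal/mol: inside the margin.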